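The bonds to be made and broken are named by the atom labels of the reaction as drawn: `[CH:8]#[N+:7][CH2-:3].FC[C:1]#[CH:2]>>FC[C:1]1=[CH:2][CH:8]=[N:7][CH2:3]1`. As drawn, from left to right, this step is a 1,3-dipolar cycloaddition of a nitrile ylide to an alkyne. The ylide has a carbon-nitrogen triple bond ending in C8, which carries one hydrogen; N7 bears the formal positive charge, and C3, a methylene end, bears the formal negative charge. The alkyne is a three-carbon molecule with its triple bond between C1 and C2; C2 is the terminal carbon and carries one hydrogen, and C1 carries the fluoromethyl group. Two bonds form, C8-C2 and C3-C1, and no bond breaks as drawn. C2-C1 drops to a double bond. The triple bond of the ylide appears in the product as a carbon-nitrogen double bond, and the formal charges are gone. The product is a neutral five-membered ring of four carbons and one nitrogen, with C3 as its methylene carbon. In this class two molecules become one; a reaction energy here is the product side's energy less the reactant side's, taken between the separate, relaxed molecules of the two sides; geometries, harmonic frequencies and energies are all computed at B3LYP-D3(BJ)/def2-SVP in the gas phase; free energies are for ideal gases at 298.15 K, each species at 1 atm. This step has an electronic reaction energy of -95.0 kcal/mol; in free energy it stands at -76.3 kcal/mol: a correction of +18.7 kcal/mol. +13.9 kcal/mol is the entropy term by itself: two freely moving molecules have become one, which trades translation and rotation for vibration; the remaining +4.8 kcal/mol of the correction comes from zero-point energy and thermal enthalpy. Over 22,021 computed steps of every class in which two molecules become one (up to 28 non-hydrogen atoms), around a median of +18.1 kcal/mol, four in five of the corrections lie from +16.1 kcal/mol to +19.7 kcal/mol; for a step whose class is not counted, that gives: electronic reaction energy plus 18.1 kcal/mol, margin 2.0 kcal/mol. That margin comes from the classes counted, most of them cycloadditions, and does not hold for every class: many steps that join two molecules add only about 15 kcal/mol. In this class by itself 296 steps are counted: a median correction of +19.5 kcal/mol, with four in five from +18.7 kcal/mol to +20.5 kcal/mol; the step told here stands at the lower end of that range. The finer rule puts the reaction energy in free energy of a further step of the class at its electronic reaction energy plus 19.5 kcal/mol, margin 1.0 kcal/mol, that range's farthest reach from its median; both margins are on the correction between the two kinds of energy, neither on the level's own error. For this step the count of molecules alone leads to -76.9 kcal/mol, the calculation to -76.3 kcal/mol: a gap of 0.6 kcal/mol, inside the count's margin of 2.0 kcal/mol. The class's rule on this step: -95.0 kcal/mol plus 19.5 kcal/mol gives -75.5 kcal/mol, 0.8 kcal/mol from the computed -76.3 kcal/mol, inside the class's margin of 1.0 kcal/mol; the nearer estimate is the coarser one.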